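`COc1ccc([C:2]#[N+:9][CH2-:7])cc1.FC[C:6]#[CH:1]>>COc1ccc([C:2]2=[N:9][CH2:7][C:6](CF)=[CH:1]2)cc1`

`[CH:2]#[N+:9][CH2-:7].FC[C:6]#[CH:1]>>FC[C:6]1=[CH:1][CH:2]=[N:9][CH2:7]1`

Each of the two reactions drawn here, read from left to right, is a 1,3-dipolar cycloaddition of a nitrile ylide to an alkyne.

The single change between the two structures is the group on C2: the 4-methoxyphenyl member has a 4-methoxyphenyl ring there, and the hydrogen member has a hydrogen. Everything else in the two drawings is the same. Each reaction joins two molecules. One is the nitrile ylide, a chain of three heavy atoms, C2, N9 and C7. C2 is triply bonded to N9, which carries a positive formal charge, and C7 is a methylene end with a negative formal charge. The other is the alkyne, with a terminal carbon C1 that holds one hydrogen and an inner carbon C6 that holds a fluoromethyl group. Two bonds form in both reactions: C2-C1 and C7-C6. None breaks as drawn. C1-C6, a triple bond in the alkyne, is a double bond in the product. The changed group stands directly on C2, an atom that gains a bond. In the 4-methoxyphenyl member the ring is joined to C2 through one of its carbons, and the methoxy group stands para to that carbon, on a ring atom outside the bonds that change. Each product is a neutral five-membered ring of four carbons and one nitrogen. It holds one carbon-nitrogen double bond and one carbon-carbon double bond. C7 remains a methylene in the ring, between N9 and C6, and the fluoromethyl group stays on C6.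

The barriers are told in electronic energy, in the gas phase; which barrier is the lower is said only for gaps over 1.0 kcal/mol; both members' barriers are counted from the separated molecules; both levels are asked on one set of geometries, optimised at B3LYP-D3(BJ)/def2-SVP.

At B3LYP-D3(BJ)/def2-SVP the calculation gives 2.4 kcal/mol for the 4-methoxyphenyl member and 4.1 kcal/mol for the hydrogen member, a gap of 1.7 kcal/mol with the 4-methoxyphenyl member as the lower.

The 4-methoxyphenyl member's barrier stands at 5.4 kcal/mol and the hydrogen member's at 6.5 kcal/mol at ωB97M-V/def2-TZVP; the 4-methoxyphenyl member's is the lower by 1.1 kcal/mol.

The barriers move by +3.0 kcal/mol for the 4-methoxyphenyl member and by +2.4 kcal/mol for the hydrogen member between B3LYP-D3(BJ)/def2-SVP and ωB97M-V/def2-TZVP; the gap between the two, counted as the hydrogen member's barrier less the 4-methoxyphenyl member's, changes from +1.7 kcal/mol to +1.1 kcal/mol, by 0.6 kcal/mol.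

Across 136 counted pairs of 153 reactions in this class, a barrier's move has a median size of 2.8 kcal/mol, a gap's move one of 0.5 kcal/mol, and eight of ten gaps move by no more than 0.7 kcal/mol; the order that is called at B3LYP-D3(BJ)/def2-SVP, in 99 pairs, stands at ωB97M-V/def2-TZVP in 71, is turned round in none and is too close to call in 28; the count holds this pair too.

As for a further pair of this class, the gap at B3LYP-D3(BJ)/def2-SVP stands for the gap at ωB97M-V/def2-TZVP, give or take 0.7 kcal/mol in eight cases of ten; against a gap's 0.5 kcal/mol, a barrier's own median move is 2.8 kcal/mol: twice as much or more; what is counted is how the change of level carries through a pair, not the error of either level.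

The gap of this pair moves by 0.6 kcal/mol, which lies within the 0.7 kcal/mol of eight in ten; the 4-methoxyphenyl member has the lower barrier at B3LYP-D3(BJ)/def2-SVP and at ωB97M-V/def2-TZVP alike: the order holds.

How often such an estimate holds was counted on some computed cases of the class; for further cases it may hold less often.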